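The forecaster saw the two drawn structures, the bonds that change, and nothing of the calculation. The reactant is `[CH2:3]=[CH:4]/[CH:2]=[CH:8]\[C@H:7](C)c1ccccn1` and the product is `[CH3:3]/[CH:4]=[CH:2]\[CH:8]=[C:7](\C)c1ccccn1`. C7 carries a methyl group, a pyridyl ring and H7. The chain runs from C7 over C8, C2 and C4 to the methylene end C3.

What must happen can be read from the drawing. H7-C7 breaks and H7-C3 forms. C7-C8 rises to a double bond and C8-C2 drops to a single bond. C2-C4 rises to a double bond and C4-C3 drops to a single bond. C7 ends as part of a double bond that stands next to the pyridyl ring.

How high would the barrier be? The forecaster reasoned that a hydrogen shift across an unsubstituted chain of this kind would be costly, since six electrons would have to reorganise around a bridging hydrogen. It reasoned that the ring and the methyl group on C7 should stabilise the unsaturation developing there, so the barrier was expected to come out below that of the plain chain.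

Where would the saddle point lie? The forecaster expected the step to release energy, because the new chain would be conjugated with the ring and the terminal double bond would become an internal one. It reasoned that the saddle point should therefore be displaced toward the reactant. H7-C7 was expected to be stretched less than H7-C3 would still have to close, so the forecaster guessed an early transition state.

Now the geometry of the saddle point. The optimised structure has an H7-C3 distance of 1.44 Å at the transition state. On this forming contact, the forecast of 1.47 Å for H7-C3 came out 0.03 Å too long, which counts as a hit.

The bond that is given up comes next, and the same structure shows an H7-C7 distance of 1.45 Å. The forecast of 1.38 Å for H7-C7 came out 0.07 Å too short, which counts as a hit.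

How high is the climb? For every energy in this text, the level is ωB97M-V/def2-TZVP//B3LYP-D3(BJ)/def2-SVP in the gas phase and the energies are given in enthalpy, unless something else is named; a barrier is counted from the reactant at its lowest located minimum. The hydrogen shift meets a barrier of 34.1 kcal/mol in enthalpy above the reactant at its lowest located minimum at ωB97M-V/def2-TZVP//B3LYP-D3(BJ)/def2-SVP in the gas phase. As to its height, the blind forecast of 31.0 kcal/mol for the barrier in enthalpy above the reactant at its lowest located minimum at ωB97M-V/def2-TZVP//B3LYP-D3(BJ)/def2-SVP in the gas phase came out 3.1 kcal/mol too low.

How far have the two bonds to H7 come at the top? For this question, charges are IAO charges and bond orders are Wiberg bond orders in the IAO basis, at B3LYP-D3(BJ)/def2-SVP. In the calculation, H7-C7 has made 52% of its change in bond order at the transition state, and H7-C3 has made 48% of its change in bond order. Concerning the place of the saddle point on the path, the blind forecast that the transition state would be early does not hold: the saddle point is central.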